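Which bonds have to be made and broken in `C[Si](C)(C)[C@@H:4]1[C:7](=O)[CH:1]=[C:5]1C(F)F>>C[Si](C)(C)/[CH:4]=[C:5](\C(F)F)[CH:1]=[C:7]=O`, and what stands on each side of the step?

The step drawn here, read from left to right, is an electrocyclic ring opening of a cyclobutenone to a vinylketene.

C7-C4 has to be broken, and no pair of atoms that stands apart on the left is joined on the right. Beyond that break, C7-C1 rises to a double bond, C5-C4 rises to a double bond, and C1-C5 drops to a single bond.

The molecule on the left is a ring of four carbon atoms with one carbonyl group and one carbon-carbon double bond. In it, C7 carries the carbonyl oxygen and is bonded to C4 and C1. C1 bears one hydrogen and is double-bonded to C5, which carries the difluoromethyl group. C4 carries the trimethylsilyl group and one hydrogen, and it is a stereocentre as drawn.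

The molecule on the right is an open chain. C7 stands between the oxygen and C1 in the ketene unit. The double bond C5-C4 carries the trimethylsilyl group at C4 and the difluoromethyl group at C5, drawn cis to each other, and C1 links this alkene to the ketene unit. The stereocentre drawn at C4 is gone on the right.

By reaction energy is meant the difference between the reactant and the product, each at its lowest located minimum; one set of geometries, optimised at B3LYP-D3(BJ)/def2-SVP, serves both levels; electronic energies in the gas phase are used throughout. This step's reaction energy reads -3.1 kcal/mol at B3LYP-D3(BJ)/def2-SVP and -1.5 kcal/mol at ωB97M-V/def2-TZVP: a shift of +1.6 kcal/mol. For this class (919 counted steps), the median shift is +2.6 kcal/mol, with eight of ten between +1.2 kcal/mol and +4.1 kcal/mol; this step, one of those counted, lies inside that span. For a further step in this class, the reaction energy at ωB97M-V/def2-TZVP is estimated as the one at B3LYP-D3(BJ)/def2-SVP plus 2.6 kcal/mol, with a margin of 1.5 kcal/mol, that span's farthest reach from its median; such a margin covers the move from one level to the other and says nothing of the error left at the second. On this step: -3.1 kcal/mol plus 2.6 kcal/mol gives -0.5 kcal/mol; at ωB97M-V/def2-TZVP the calculation gives -1.5 kcal/mol, a gap of 1.0 kcal/mol, inside the margin.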